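What barrier does the step below have, where does it stand among the steps of its class, and what is to be allowed for on a next step of that class? In `Fc1ccc(/[N:4]=[CH:9]/[CH:5]=[CH:6]\[CH3:1])cc1>>Fc1ccc([NH:4]/[CH:9]=[CH:5]\[CH:6]=[CH2:1])cc1`, a para-fluorophenyl group sits on the imine nitrogen N4, and a methyl group, C1, sits on C6, which is joined to C5 and through it to C9. The step drawn here, read from left to right, is a [1,5] sigmatropic shift of hydrogen from a methyl group, cis to the imine carbon and facing the lone pair of nitrogen, to the nitrogen of a 1-azadiene, giving a dienamine. The reactant has two double bonds, C9-N4 of the imine and the carbon-carbon bond C6-C5, linked by the single bond C5-C9. The imine is drawn with the para-fluorophenyl group trans to C5, and C9, C5 and C6 each carry one hydrogen. H1 is one of the three hydrogens on C1. The bond H1-C1 breaks and H1-N4 forms in the same step. C9-N4 drops to a single bond, and C6-C5 drops to a single bond. C5-C9 rises to a double bond, and C1-C6 rises to a double bond. In the dienamine, N4 bears the former H1, C1 is a methylene end, and N4 and C6 stand cis across C5-C9. The geometries come from B3LYP-D3(BJ)/def2-SVP; the barriers, electronic energies in the gas phase, count from the reactant at its lowest located minimum. 30.5 kcal/mol at M06-2X/def2-TZVP, 31.0 kcal/mol at ωB97M-V/def2-TZVP: this step's barrier moves by +0.5 kcal/mol between the two. The moves of 193 steps computed alike in its class have the median +0.5 kcal/mol; eight of ten moves range from +0.2 kcal/mol to +0.8 kcal/mol: this step lies inside that span. Add the class's median to a barrier at M06-2X/def2-TZVP: in eight of ten or more of these steps the sum lay within 0.3 kcal/mol of the barrier at ωB97M-V/def2-TZVP; on a next step of the class allow for as much. With no median added, this step's two barriers, 30.5 kcal/mol and 31.0 kcal/mol, are 0.5 kcal/mol apart; once the median is added the distance is 0.0 kcal/mol (the sum: 31.0 kcal/mol): within the allowance. None of the 193 steps counted is this step.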